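`C=CC[N+:5](=[CH2:3])[O-:4].CN(C)C(=O)[CH:1]=[CH2:9]`

Exam question: what barrier does each level of theory give for this step, on structures optimised at one level, and how far do the values lie apart?

At the saddle point the reacting atoms C3, N5, O4, C9 and C1 form a ring of five atoms, in the step `C=CC[N+:5](=[CH2:3])[O-:4].CN(C)C(=O)[CH:1]=[CH2:9]>>C=CC[N:5]1[CH2:3][C@@H:1](C(=O)N(C)C)[CH2:9][O:4]1`. The step drawn here, read from left to right, is a 1,3-dipolar cycloaddition of a nitrone to an alkene. In `C=CC[N+:5](=[CH2:3])[O-:4]`, N5 carries a double bond to C3, a single bond to O4 and the allyl group; N5 bears the formal positive charge and O4 the negative one. In `[CH2:9]=[CH:1]C(=O)N(C)C`, C1 and C9 share the double bond, and C1 carries the dimethylcarbamoyl group. The drawing calls for two new bonds: C3-C1 forms and O4-C9 forms. C3-N5 drops to a single bond, and C1-C9 drops to a single bond. The product `C=CC[N:5]1[CH2:3][C@@H:1](C(=O)N(C)C)[CH2:9][O:4]1` has a five-membered ring of N5, C3, C1, C9 and O4, with the allyl group still on N5. The saddle point is exo, with the amide carbonyl group s-trans to the reacting C1-C9 double bond.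

That saddle point and the minima on both sides were optimised at B3LYP-D3(BJ)/def2-SVP in gas phase, and every other level here is a single point on those structures. Two questions stand open. How high is the barrier at each level? How far does each single point lie from the geometry's own level?

The setting, unless another is named: electronic energy, B3LYP-D3(BJ)/def2-SVP, the gas phase, with a barrier measured from the separated molecules. The geometry's own level gives a barrier of 4.9 kcal/mol above the separated molecules, in electronic energy at B3LYP-D3(BJ)/def2-SVP in the gas phase. The single point that changes the basis set alone gives a barrier of 4.1 kcal/mol above the separated molecules, in electronic energy at B3LYP-D3(BJ)/6-31G(d)//B3LYP-D3(BJ)/def2-SVP in the gas phase. The next single point, with another functional and another basis set, gives a barrier of 8.5 kcal/mol above the separated molecules, in electronic energy at M06-2X/6-311+G(d,p)//B3LYP-D3(BJ)/def2-SVP in the gas phase. The remaining single point gives a barrier of 9.9 kcal/mol above the separated molecules, in electronic energy at ωB97X-D/6-311+G(d,p)//B3LYP-D3(BJ)/def2-SVP in the gas phase.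

Now the two ends of the step, taken as relaxed molecules. The geometry's own level gives a reaction energy of -30.8 kcal/mol between the separate, relaxed molecules of the two sides, in electronic energy at B3LYP-D3(BJ)/def2-SVP in the gas phase. The same order of single points continues with a reaction energy of -32.8 kcal/mol between the separate, relaxed molecules of the two sides, in electronic energy at B3LYP-D3(BJ)/6-31G(d)//B3LYP-D3(BJ)/def2-SVP in the gas phase. Next comes a reaction energy of -35.5 kcal/mol between the separate, relaxed molecules of the two sides, in electronic energy at M06-2X/6-311+G(d,p)//B3LYP-D3(BJ)/def2-SVP in the gas phase. The series closes with a reaction energy of -33.1 kcal/mol between the separate, relaxed molecules of the two sides, in electronic energy at ωB97X-D/6-311+G(d,p)//B3LYP-D3(BJ)/def2-SVP in the gas phase.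

The second question remains, taken in the same order. For the change of basis set, from B3LYP-D3(BJ)/def2-SVP to B3LYP-D3(BJ)/6-31G(d)//B3LYP-D3(BJ)/def2-SVP the barrier, counted from the separated molecules, moves by 0.8 kcal/mol: the two values count as about the same; both barriers are in electronic energy in the gas phase. For the next single point, from B3LYP-D3(BJ)/def2-SVP to M06-2X/6-311+G(d,p)//B3LYP-D3(BJ)/def2-SVP the barrier, counted from the separated molecules, rises by 3.6 kcal/mol; both barriers are in electronic energy in the gas phase. For the remaining single point, from B3LYP-D3(BJ)/def2-SVP to ωB97X-D/6-311+G(d,p)//B3LYP-D3(BJ)/def2-SVP the barrier, counted from the separated molecules, rises by 5.0 kcal/mol; both barriers are in electronic energy in the gas phase.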